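Take the groups around the ring in `CO[C:5]1=[N:3][C@@H:6](c2ccc(C(C)=O)cc2)[CH2:9]1>>CO[C:5](/[N:3]=[CH:6]/c1ccc(C(C)=O)cc1)=[CH2:9]`. A methoxy group sits on C5. C6 carries one hydrogen and a phenyl ring, and that phenyl ring bears an acetyl group at its para position. C9 is a methylene carbon with two hydrogens, bonded to both C5 and C6. N3 bears no substituent at all: it stands between C5 and C6.

C5, N3, C6 and C9 make up a four-membered ring as drawn. On the right-hand side the ring is gone and an open chain runs from C9 through C5 and N3 to C6. C9-C6 breaks, C9-C5 rises to a double bond, C5-N3 drops to a single bond and N3-C6 rises to a double bond. The methoxy group stays on C5, and the phenyl ring stays on C6.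

The step drawn here, read from left to right, is a four-electron ring opening of a 1-azetine.

The saddle point and the minima on both sides were optimised at B3LYP-D3(BJ)/def2-SVP, and every other level here is a single point on those geometries. How high is the barrier to breaking C9-C6? What follows is electronic energy at B3LYP-D3(BJ)/def2-SVP in the gas phase wherever nothing else is named, with each barrier counted from the reactant at its lowest located minimum. The calculation finds a barrier in electronic energy above the reactant at its lowest located minimum at B3LYP-D3(BJ)/def2-SVP in the gas phase that comes to 29.0 kcal/mol.

What does M06-2X/6-311+G(d,p) make of this saddle point? Single points on those geometries yield a barrier in electronic energy above the reactant at its lowest located minimum at M06-2X/6-311+G(d,p)//B3LYP-D3(BJ)/def2-SVP in the gas phase that comes to 33.8 kcal/mol.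

And M06-2X/def2-TZVP, with its different basis set? Here the result is a barrier in electronic energy above the reactant at its lowest located minimum at M06-2X/def2-TZVP//B3LYP-D3(BJ)/def2-SVP in the gas phase that comes to 33.6 kcal/mol.

What separates the two sides of the step, the ring and the open chain? The geometry's own level has a reaction energy of -5.6 kcal/mol in electronic energy between the separate, relaxed molecules of the two sides at B3LYP-D3(BJ)/def2-SVP in the gas phase. Single points on the same geometries then bring a reaction energy of -0.2 kcal/mol in electronic energy between the separate, relaxed molecules of the two sides at M06-2X/6-311+G(d,p)//B3LYP-D3(BJ)/def2-SVP in the gas phase, and next a reaction energy of -1.0 kcal/mol in electronic energy between the separate, relaxed molecules of the two sides at M06-2X/def2-TZVP//B3LYP-D3(BJ)/def2-SVP in the gas phase.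

How far does the barrier at each of these levels stand from the barrier at the level of the geometry? Set against B3LYP-D3(BJ)/def2-SVP, M06-2X/6-311+G(d,p)//B3LYP-D3(BJ)/def2-SVP raises the barrier, counted from the reactant at its lowest located minimum, by 4.8 kcal/mol, both in electronic energy in the gas phase. For the remaining level, set against B3LYP-D3(BJ)/def2-SVP, M06-2X/def2-TZVP//B3LYP-D3(BJ)/def2-SVP raises the barrier, counted from the reactant at its lowest located minimum, by 4.7 kcal/mol, both in electronic energy in the gas phase.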